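A student asks: how far along its path does the saddle point of this step lie, and does the step go with the others of its class?

Start with the reaction as drawn, and read off the groups at the reacting atoms: `COC(=O)[C:6]1=[C:9](c2cccc(F)c2)[C@H:4]2O[C@@H:5]1[CH:8]=[CH:3]2>>COC(=O)[C:6]#[C:9]c1cccc(F)c1.o1[cH:4][cH:3][cH:8][cH:5]1`. C6 carries the methyl ester group, attached through its carbonyl carbon. C9 carries a phenyl ring with a fluorine meta to the point of attachment. These two substituted carbons are joined by a double bond, and neither of them bears a hydrogen. Next to them stand the two bridgehead carbons: C4 is bonded to C9, and C5 is bonded to C6. Each bridgehead bears one hydrogen and the bridging oxygen. The ester carbon C6 therefore has C5 as its neighbour, and the aryl carbon C9 has C4. The remaining two ring carbons, C3 and C8, each bear one hydrogen and share the second double bond of the reactant, with C3 attached to C4 and C8 attached to C5.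

As drawn, from left to right, this step is a retro-Diels-Alder loss of an alkyne from a 7-oxanorbornadiene to a furan.

Now follow the bonds through the step. Two bonds break, C4-C9 and C5-C6, and these are the only links between the two product molecules. The fragment holding C6 and C9 leaves with its ester and its aryl group still in place, one on each end. In that fragment C6-C9 rises to a triple bond, which gives the alkyne. The other fragment holds C3, C4, C5, C8 and the oxygen, which stays bonded to C4 and C5 and becomes the ring oxygen of the furan. Around that ring C4-C3 rises to a double bond, C8-C5 rises to a double bond, and C3-C8 drops to a single bond. Each bridgehead keeps its hydrogen, and so do C3 and C8.

A path was followed from the saddle point down to both ends, to the reactant on one side and to the alkyne and furan on the other. At its saddle point, how far have C4-C9 and C5-C6 come, and where does that place this step among its like?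

How far a bond has come means the share that it has made of its change in Wiberg bond order between the path's two ends; energies are electronic, at B3LYP-D3(BJ)/def2-SVP, in the gas phase, counted from the minimum at the reactant end of the path. 35.7 kcal/mol is the barrier, +12.0 kcal/mol the reaction energy. At the saddle point C4-C9 measures 2.32 Å (bond order 0.31) and C5-C6 measures 2.10 Å (bond order 0.38). The 90 steps of its class, computed alike, have a median of 60% for how far the two breaking bonds have come at the saddle point, and eight of ten lie between 59% and 62%; here it is 63% on the mean: this step lies at the upper edge of that span. These steps split at their median reaction energy, +11.2 kcal/mol: the less uphill half has its saddle points at a median of 60%, the other half at 61%: in this class the two halves do not part clearly; this step is of the more uphill half. The 87 classes computed alike, cut in three by their median reaction energies: in the most downhill third (-107.9 kcal/mol to -31.5 kcal/mol) the classes' saddle points lie at a median of 27%, in the middle third at 39%, in the third at the uphill end (-9.5 kcal/mol to +39.7 kcal/mol) at 51%; this step's class, at +11.2 kcal/mol, is of the last third; for related steps textbooks know this direction, the more downhill the earlier the saddle point, as the Hammond postulate.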